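`COC(=O)c1ccc([C:3]2=[CH:8][O:2][C:1]2(C)C)cc1>>COC(=O)c1ccc([C:3]([CH:8]=[O:2])=[C:1](C)C)cc1`

`C[C:1]1(C)[O:2][CH:8]=[C:3]1F>>C[C:1](C)=[C:3](F)[CH:8]=[O:2]`

Each of the two reactions drawn here, read from left to right, is a four-electron ring opening of a 2H-oxete.

The single change from one structure to the other is the group on C3: a 4-(methoxycarbonyl)phenyl group in the 4-(methoxycarbonyl)phenyl member, a fluorine atom in the fluoro member. Each reactant contains a four-membered ring of three carbons and one oxygen. Around that ring, C1 is bonded to O2, O2 to C8, C8 to C3, and C3 back to C1, and the double bond of the ring joins C8 and C3. C1 carries two methyl groups, and C8 carries one hydrogen. The drawn change is the same in both reactions. O2-C1 breaks, which opens the ring, and no new bond forms between atoms that were unconnected. C8-C3 drops to a single bond. O2-C8 rises to a double bond. C3-C1 rises to a double bond. The varied group stands on C3, a ring atom with two bonds that change order, and C3 is directly bonded to C1, the carbon of the breaking bond. In the fluoro member, the fluorine atom itself is attached to C3. In the 4-(methoxycarbonyl)phenyl member, a benzene ring is attached to C3 through one of its carbons, and the ester group stands further off, at the para position of that ring. Each product is an open-chain aldehyde, with C8 as the aldehyde carbon and O2 as its oxygen, and with the varied group still on C3.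

Electronic energy and the gas phase hold for every barrier here; the two barriers have one kind of zero: the reactant at its lowest located minimum; no lower barrier is named where the two lie within 1.0 kcal/mol; the energies at both levels rest on the geometries optimised at B3LYP-D3(BJ)/def2-SVP.

At B3LYP-D3(BJ)/def2-SVP the barrier is 24.0 kcal/mol for the 4-(methoxycarbonyl)phenyl member and 25.7 kcal/mol for the fluoro member; the 4-(methoxycarbonyl)phenyl member's is the lower by 1.7 kcal/mol.

At B3LYP-D3(BJ)/def2-TZVP one finds a barrier of 22.2 kcal/mol for the 4-(methoxycarbonyl)phenyl member and of 23.7 kcal/mol for the fluoro member: the 4-(methoxycarbonyl)phenyl member has the lower one, by 1.5 kcal/mol.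

With the change of level the 4-(methoxycarbonyl)phenyl member's barrier moves by -1.8 kcal/mol and the fluoro member's by -2.0 kcal/mol; the fluoro member's barrier less the 4-(methoxycarbonyl)phenyl member's makes a gap of +1.7 kcal/mol before the change and of +1.5 kcal/mol after, a move of 0.2 kcal/mol.

Over 368 counted pairs, made of 264 reactions of this class, a barrier's move has a median size of 1.8 kcal/mol, a gap's move one of 0.3 kcal/mol, and eight of ten gaps move by no more than 0.6 kcal/mol; among the 296 pairs with a called gap at B3LYP-D3(BJ)/def2-SVP the order is the same at B3LYP-D3(BJ)/def2-TZVP for 291, the other way round for none and too close to call for 5; this pair is among those counted.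

As for a further pair of this class, the gap at B3LYP-D3(BJ)/def2-SVP carries over to B3LYP-D3(BJ)/def2-TZVP as it is, within 0.6 kcal/mol in eight cases of ten; a barrier by itself moves by 1.8 kcal/mol in the median, at least twice as far as a gap (0.3 kcal/mol); none of these numbers says how accurate either level is.

This pair's own move of the gap, 0.2 kcal/mol, lies within the 0.6 kcal/mol of eight in ten; and the order stands: the lower barrier is the 4-(methoxycarbonyl)phenyl member's at B3LYP-D3(BJ)/def2-SVP and at B3LYP-D3(BJ)/def2-TZVP.

How often such an estimate holds was counted on some computed cases of the class; for further cases it may hold less often.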